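The bonds that have to be made and broken in this step are named by the labels of `C[C@H:3]1[C:8](c2cccc(C#N)c2)=[CH:1][CH2:7][S:4]1(=O)=O>>C/[CH:3]=[C:8](\c1cccc(C#N)c1)[CH:1]=[CH2:7].O=[S:4]=O`. Two bonds break, C3-S4 and C7-S4, and these are the two bonds that tie the sulfur atom S4 into the reactant `C[C@H]1C(c2cccc(C#N)c2)=CCS1(=O)=O`. The step drawn here, read from left to right, is a cheletropic loss of sulfur dioxide from a 3-sulfolene to a diene.

The reactant is a five-membered ring of four carbon atoms and one sulfur atom. Going round it from sulfur, S4 is joined to C3, C3 to C8, C8 to C1 by the double bond of the ring, C1 to C7, and C7 back to S4. Once C3-S4 and C7-S4 are gone, S4 leaves with its two oxygen atoms as sulfur dioxide, `O=S=O`, and the four carbon atoms remain as the open chain of the diene `[CH2:7]=[CH:1]/[C:8](=[CH:3]/C)c1cccc(C#N)c1`. In that chain C3-C8 rises to a double bond, C1-C7 rises to a double bond, and C8-C1 drops to a single bond. No pair of atoms that is unbonded in the reactant becomes bonded in the products, so no bond forms between new partners in this step.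

The four carbon atoms of the chain are not alike as drawn. C3 is a stereocentre of the reactant and bears a methyl group and one hydrogen. C7, the other carbon atom bound to sulfur, is a methylene group with two hydrogens and no other substituent, so the two atoms that part from S4 differ by that methyl group. C8 bears no hydrogen: it carries a phenyl ring with a cyano group meta to the point of attachment, and this aryl group stands next to C3 and C1. C1 bears one hydrogen. In the diene the methyl group sits on the chain end C3, the aryl group on the inner carbon C8, and C7 is a bare methylene end. S4 bears nothing beyond its two oxygen atoms on either side of the arrow.

At B3LYP-D3(BJ)/def2-SVP in the gas phase: electronic energies, counted from the minimum at the reactant end of the path; a bond's progress is the share made of its change in Wiberg bond order between the path's two ends. 19.3 kcal/mol up to the saddle point, +1.4 kcal/mol from end to end of the path. The saddle point in numbers: C3-S4 2.20 Å (bond order 0.40) and C7-S4 2.38 Å (bond order 0.31). There the two breaking bonds have come 53% of their way on the mean; in its class, 408 steps computed alike, the median is 54% and eight of ten lie between 50% and 58%: this step lies inside that span. Cut in two at their median reaction energy, +1.1 kcal/mol, these steps stand so: the half with the lower reaction energies has its saddle points at a median of 54%, the other half at 55%: within a point of each other: in this class the two halves do not part; this step is of the half with the higher reaction energies. The 87 classes computed alike, cut in three by their median reaction energies: in the most downhill third (-107.9 kcal/mol to -31.5 kcal/mol) the classes' saddle points lie at a median of 27%, in the middle third at 39%, in the third at the uphill end (-9.5 kcal/mol to +39.7 kcal/mol) at 51%; this step's class, at +1.1 kcal/mol, is of the last third; for related steps textbooks know this direction, the more downhill the earlier the saddle point, as the Hammond postulate. On a next step of this step's class allow for 4 points to either side of the class's median: eight of ten or more of its steps lie within that. With the geometries unchanged, a better level, ωB97M-V/def2-TZVP, gives this step a barrier of 32.3 kcal/mol and a reaction energy of +14.3 kcal/mol. At ωB97M-V/def2-TZVP the median reaction energy for this step's class would be about +14 kcal/mol in place of +1.1 kcal/mol.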